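`COC(=O)[N:1]=[N+:8]=[N-:5].C[CH:4]=[CH2:6]>>COC(=O)[N:1]1[N:8]=[N:5][C@H:4](C)[CH2:6]1`

`COC(=O)[N:1]=[N+:8]=[N-:5].C=CC[CH:4]=[CH2:6]>>C=CC[C@@H:4]1[N:5]=[N:8][N:1](C(=O)OC)[CH2:6]1`

The two reactions shown share their class: either one, taken from left to right as drawn, is a 1,3-dipolar cycloaddition of an azide to an alkene.

A single group separates the two reactions: C4 bears a methyl group in the methyl member and an allyl group in the allyl member. That group is bonded directly to C4 on both sides of each reaction: on the left-hand side C4 is an alkene carbon, and on the right-hand side it is a ring atom. C4 is one of the atoms whose bonds change, and the group stands on it at both ends. The left-hand side of each member holds two molecules. One is the azide, the chain N1, N8, N5, with a methoxycarbonyl group on N1, a positive formal charge on N8 and a negative one on N5. The other is the alkene, with the double bond C4-C6 and C6 as its methylene end. The right-hand side of each member holds one molecule, a five-membered ring of N1, N8, N5, C4 and C6 that carries no formal charges. Two bonds are new there, N1-C6 and N5-C4. C4-C6 drops to a single bond, and N1-N8 drops to a single bond as well.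

Right-hand side less left-hand side, taken between the separate, relaxed molecules of the two sides: that is either member's reaction energy; the reaction energies compared come from the single level B3LYP-D3(BJ)/def2-SVP, for the gas phase; structures are not part of the comparison: reactants and products are those of B3LYP-D3(BJ)/def2-SVP, and so are the harmonic frequencies; lower means further towards the negative; at 1.0 kcal/mol or less apart, two reaction energies are too close to call; the conditions behind a free energy are an ideal gas at 1 atm for each molecule, and 298.15 K; two molecules end as one in both reactions: translation and rotation are given up for vibration, a loss of entropy that the free energy counts and the electronic energy does not.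

In electronic energy the reaction energy of the methyl member is -30.3 kcal/mol and that of the allyl member -31.4 kcal/mol; the difference comes to 1.1 kcal/mol, and the lower value belongs to the allyl member.

The methyl member has a reaction energy of -13.7 kcal/mol in free energy, the allyl member one of -15.0 kcal/mol, so that the allyl member lies 1.3 kcal/mol lower.

The difference, the allyl member's reaction energy less the methyl member's, is itself a reaction energy: that of a formal exchange, the allyl member's reaction run forwards and the methyl member's run backwards.

From electronic energy to free energy, +16.6 kcal/mol is the shift of the methyl member's reaction energy and +16.4 kcal/mol that of the allyl member's: the difference goes from -1.1 kcal/mol to -1.3 kcal/mol, a change of 0.2 kcal/mol.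

The count for this class covers 490 pairs built from 505 reactions: a reaction energy shifts by 17.6 kcal/mol in the median, a difference by 0.4 kcal/mol (sizes only); eight in ten differences change by 0.7 kcal/mol at most; for the 350 pairs that can be ranked in electronic energy, the ranking in free energy is the same in 320, reversed in 1 and too close to call in 29; that count includes this pair.

For a pair of the class that was not counted, estimate the difference in free energy by the one in electronic energy; eight times out of ten the two lie within 0.7 kcal/mol; the lower member stays the lower in 320 of 350 pairs that can be ranked; one reaction energy alone shifts by 17.6 kcal/mol in the median, at least double the 0.4 kcal/mol of a difference; the counts compare one setting with the other and give no verdict on the harmonic treatment.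

In this pair the difference changes by 0.2 kcal/mol, within the rule's 0.7 kcal/mol; and the allyl member keeps the lower reaction energy from electronic energy to free energy.

How often such an estimate holds was counted on some computed cases of the class; for further cases it may hold less often.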